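Look at the groups around the reacting atoms in this drawing: `Cc1ccc([N+:4]([CH-:6][C:8](C)=[CH2:9])=[CH2:2])cc1>>Cc1ccc([N:4]2[CH:6]=[C:8](C)[CH2:9][CH2:2]2)cc1`. You see a para-methylphenyl group on N4, a methylene end at C2, one hydrogen on C6, a methyl group on C8, and a second methylene end at C9.

The step drawn here, read from left to right, is a 1,5-electrocyclisation of a C-vinyl azomethine ylide.

What is the molecule on the left? It carries two formal charges, positive on N4 and negative on C6. N4 is double-bonded to C2 and single-bonded to C6, C6 is joined to C8, and C8 is double-bonded to C9. The atoms C2, N4, C6, C8 and C9 make up a chain, with C2 and C9 at its ends.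

And the molecule on the right? It is neutral, and it has a five-membered ring with one nitrogen, running N4, C6, C8, C9, C2 and back to N4.

Which bond is new? C2-C9 forms, joining the two ends of the chain. Which bonds are gone? Nothing breaks outright in the drawing. N4-C2 drops to a single bond, C8-C9 drops to a single bond, and C6-C8 rises to a double bond. The formal charges on N4 and C6 have disappeared from the product.

Electronic energies in the gas phase are used throughout; the two levels differ in how the energy is computed, not in the structures: the geometries are those of B3LYP-D3(BJ)/def2-SVP; each reaction energy is taken between the reactant and the product, each at its lowest located minimum.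

This step's reaction energy is -46.2 kcal/mol at M06-2X/def2-TZVP and -48.3 kcal/mol at ωB97M-V/def2-TZVP: the reaction energy shifts by -2.1 kcal/mol.

For this class (124 counted steps), the same change of level shifts the reaction energy by -3.5 kcal/mol in the median, by -4.4 kcal/mol to -2.1 kcal/mol in eight of ten; this step, one of those counted, lies at the upper end of that span.

With a further step of this class in hand, the reaction energy at ωB97M-V/def2-TZVP is estimated as the one at M06-2X/def2-TZVP less 3.5 kcal/mol, allowing 1.4 kcal/mol, as far as that span reaches from the median; such a margin covers the move from one level to the other and says nothing of the error left at the second.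

Worked on this step, -46.2 kcal/mol less 3.5 kcal/mol makes -49.7 kcal/mol; at ωB97M-V/def2-TZVP the calculation gives -48.3 kcal/mol, a gap of 1.4 kcal/mol, inside the margin.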